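`CC[S+:9]([CH2:2][CH3:3])[CH-:6]c1cccc(C#N)c1`

Take the bonds H3-C6, H3-C3 and C2-S9 in `CC[S+:9]([CH2:2][CH3:3])[CH-:6]c1cccc(C#N)c1>>[CH2:3]=[CH2:2].CC[S:9][CH2:6]c1cccc(C#N)c1`: which do you make, and which do you break? As drawn, from left to right, this step is an alpha',beta elimination of a free sulfonium ylide over five centres, the ylide carbon taking the beta hydrogen, giving an alkene and a sulfide.

What do you start from? The single reactant, `CC[S+:9]([CH-:6]c1cccc(C#N)c1)[CH2:2][CH3:3]`, is a sulfonium ylide: S9 carries the formal positive charge and C6, bonded to it, the formal negative charge. C6 is a benzylic carbon, and its ring bears a cyano group meta to it. S9 carries two ethyl groups, and only the labelled one reacts: C2 is its methylene carbon, C3 its methyl carbon. What do you have on the product side? You have two molecules: ethene, `[CH2:3]=[CH2:2]`, and the neutral sulfide `CC[S:9][CH2:6]c1cccc(C#N)c1`, a benzyl ethyl sulfide. Which bond is new? H3-C6 forms. Which bonds are gone? H3-C3 breaks, and C2-S9 breaks. What becomes of the bond between the two ethyl carbons? C3-C2 rises to a double bond, and those two atoms are the carbons of ethene. Whose hydrogen is H3? On the reactant side it is one of the three on C3, and on the product side it is one of the two on C6. And the formal charges? S9 and C6 carry none on the product side.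

The two reaction energies told here are taken between the separate, relaxed molecules of the two sides, as the product side's energy less the reactant side's; throughout this class one molecule becomes two; a single level serves throughout, B3LYP-D3(BJ)/def2-SVP in the gas phase, for geometries and harmonic frequencies too; 298.15 K, every species an ideal gas at 1 atm; the entropy term means minus the temperature times the entropy of the product side less that of the reactant side, so lost entropy shows as a plus. This step's reaction energy is -17.6 kcal/mol in electronic energy and -29.4 kcal/mol in free energy: a correction of -11.8 kcal/mol. The entropy term alone comes to -10.6 kcal/mol: two molecules move and turn freely where one did, and what was vibration is now free motion; the rest of the correction, -1.2 kcal/mol, is zero-point energy and thermal enthalpy. For the 8,900 computed steps of whatever class in which one molecule becomes two, the largest with 27 non-hydrogen atoms, the corrections centre on a median of -15.2 kcal/mol, with four in five between -17.1 kcal/mol and -13.4 kcal/mol; so the rule by the count of molecules reads, for a step of no known class: its electronic reaction energy less 15.2 kcal/mol, with 1.9 kcal/mol as the margin. The margin is too narrow for some kinds of splitting, though, which take off about 18 kcal/mol. Counting this class alone, 62 steps give a median correction of -13.0 kcal/mol, four in five between -13.9 kcal/mol and -12.0 kcal/mol; this step's own correction lies over that range. The class's own rule puts the reaction energy in free energy of a further step of the class at its electronic reaction energy less 13.0 kcal/mol, margin 1.0 kcal/mol, and at least four in five of the counted corrections lie that near the median; such a margin covers the correction alone and says nothing of how accurate either reaction energy is. Here the rule by the count of molecules yields -32.8 kcal/mol and the calculation -29.4 kcal/mol: a gap of 3.4 kcal/mol, outside that rule's margin of 1.9 kcal/mol. The class's rule, worked likewise: -17.6 kcal/mol less 13.0 kcal/mol gives -30.6 kcal/mol, and that lies 1.2 kcal/mol from the computed -29.4 kcal/mol, outside the class's margin of 1.0 kcal/mol; on this step the class's rule is the closer of the two.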